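A four-membered ring that wants to unzip: that, I gather, was the forecaster's first thought on seeing `[H]/N=C(\C)[C:8]1=[CH:4][CH2:7]/[C:3]1=N/[H]` beside `[H]/N=C(\C)[C:8]([CH:4]=[CH2:7])=[C:3]=N`. Let me go through it myself, one thing at a time.

I read the ring. Four atoms: C8, C4, C7, C3. C8 and C4 share the ring's double bond. C7 is the methylene carbon. C3 carries an imine nitrogen outside the ring. C8 carries the side chain with the methyl group and a second imine. Now the change. C7-C3 breaks. C7-C4 rises to a double bond, and that gives a vinyl group at the end. C8-C4 drops to a single bond. C3-C8 rises to a double bond, so C3 ends up as the middle atom of a cumulated unit that runs on to nitrogen. Good. That is the whole step as drawn.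

Now the forecast. The forecaster reasoned that this is an electrocyclic opening like that of a plain cyclobutene. It reasoned that one new pi bond lands in a cumulated unit, so that the product should gain less than an ordinary conjugated diene would. The forecaster thought the side chain on C8 should stabilise the transition state somewhat. It thought the nitrogen on C3 should ease the building of the cumulated unit through its lone pair. From this the forecaster expected a barrier somewhat above that of the plain parent ring. For the geometry, it reasoned that the breaking bond should be clearly stretched at the saddle point yet still short of the open product, so it expected a transition state in the middle of the path.

I move on to the calculation. I start with the geometry. The breaking bond begins as C7-C3 at 1.55 Å at the reactant end of the path. At the saddle point the calculation gives C7-C3 at 2.13 Å at the transition state. On that length: the forecast of 2.15 Å for C7-C3 came out 0.02 Å too long, which counts as a hit.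

Next I ask how the four bonds stand there. A word on definitions: bond orders are Wiberg bond orders in the IAO basis and charges are IAO charges, at B3LYP-D3(BJ)/def2-SVP. The calculation gives a C7-C3 bond order of 0.46 at the transition state and a C7-C4 bond order of 1.40. The other two ring bonds show a C8-C4 bond order of 1.41 and a C3-C8 bond order of 1.28. As for the course of the path, along the path the bonds change in one stage. For the breaking bond, C7-C3 has covered 55% of the way to its product bond order at the transition state. On the place of the saddle point: the blind forecast that the transition state would be central holds: the saddle point is central.

Now the energies. The convention comes once: what follows is electronic energy at ωB97M-V/def2-TZVP on geometries from B3LYP-D3(BJ)/def2-SVP in the gas phase wherever nothing else is named, with each barrier counted from the minimum at the reactant end of the path. Across the ring opening the calculation gives a reaction energy in electronic energy between the minima at the two ends of the path at ωB97M-V/def2-TZVP//B3LYP-D3(BJ)/def2-SVP in the gas phase that comes to 3.9 kcal/mol. Then the height of the saddle point. The calculation gives a 34.3 kcal/mol barrier in electronic energy above the minimum at the reactant end of the path at B3LYP-D3(BJ)/def2-SVP in the gas phase. A second functional gives a 36.1 kcal/mol barrier in electronic energy above the minimum at the reactant end of the path at M06-2X/def2-TZVP//B3LYP-D3(BJ)/def2-SVP in the gas phase. The third gives a 37.0 kcal/mol barrier in electronic energy above the minimum at the reactant end of the path at ωB97M-V/def2-TZVP//B3LYP-D3(BJ)/def2-SVP in the gas phase. On the barrier: the blind forecast of 35.0 kcal/mol for the barrier in electronic energy above the minimum at the reactant end of the path at ωB97M-V/def2-TZVP//B3LYP-D3(BJ)/def2-SVP in the gas phase came out 2.0 kcal/mol too low, which counts as a hit.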